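I start with the bonds, reading them off `C[B:5](C)[CH2:1]/[CH:3]=[CH:8]/c1ccccc1>>C[B:5](C)[C@H:8](c1ccccc1)[CH:3]=[CH2:1]`. B5-C8 forms. B5-C1 breaks. B5 keeps its two methyl groups and moves from one end of the chain C1, C3, C8 to the other. C1-C3 rises to a double bond. C3-C8 drops to a single bond. C8 carries the phenyl ring, and in the product it also carries B5.

As drawn, from left to right, this step is a 1,3-borotropic shift of an allylboron compound.

That settles the bonds. Now the open questions. How high is the barrier of this step? From which point do I count it? Does the number keep its value when the same structures go to other levels? What does a continuum around the molecule do to it? And where does the step end?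

I fix my convention before I quote anything. The level is ωB97M-V/def2-TZVP//B3LYP-D3(BJ)/def2-SVP in the gas phase and the energies are given in electronic energy, unless something else is named; a barrier is counted from the reactant at its lowest located minimum.

Now the climb. The step faces a barrier in electronic energy above the reactant at its lowest located minimum at ωB97M-V/def2-TZVP//B3LYP-D3(BJ)/def2-SVP in the gas phase that comes to 12.9 kcal/mol.

Next, the starting point. One molecule goes in, so separated partners play no part. The minimum at the reactant end of the path is a starting point of its own. I note a barrier in electronic energy above the minimum at the reactant end of the path at ωB97M-V/def2-TZVP//B3LYP-D3(BJ)/def2-SVP in the gas phase that comes to 12.9 kcal/mol.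

I move on to the level of theory. Keeping the structures of the saddle point and of the minima on both sides as B3LYP-D3(BJ)/def2-SVP gave them, the barrier in electronic energy above the reactant at its lowest located minimum in the gas phase is 16.2 kcal/mol at B3LYP-D3(BJ)/def2-SVP, 12.0 kcal/mol at M06-2X/6-311+G(d,p), 13.1 kcal/mol at ωB97X-D/def2-SVP and 12.9 kcal/mol at ωB97M-V/def2-TZVP.

I compare two of these with the level of the geometry. In electronic energy in the gas phase, the change from B3LYP-D3(BJ)/def2-SVP to M06-2X/6-311+G(d,p)//B3LYP-D3(BJ)/def2-SVP lowers the barrier, counted from the reactant at its lowest located minimum, by 4.2 kcal/mol. I write down the second comparison too. In electronic energy in the gas phase, the change from B3LYP-D3(BJ)/def2-SVP to ωB97X-D/def2-SVP//B3LYP-D3(BJ)/def2-SVP lowers the barrier, counted from the reactant at its lowest located minimum, by 3.1 kcal/mol.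

Now I put a continuum around the molecule. Going from the gas phase to a conductor-like polarizable continuum model of acetonitrile at B3LYP-D3(BJ)/def2-SVP, in electronic energy, moves the barrier, counted from the reactant at its lowest located minimum, by 0.6 kcal/mol, which counts as about the same. I change the model once. Going from the gas phase to the SMD (solvation model based on density) continuum model of acetonitrile at B3LYP-D3(BJ)/def2-SVP, in electronic energy, moves the barrier, counted from the reactant at its lowest located minimum, by 0.6 kcal/mol, which counts as about the same. I change the medium. Going from the gas phase to a conductor-like polarizable continuum model of toluene at B3LYP-D3(BJ)/def2-SVP, in electronic energy, moves the barrier, counted from the reactant at its lowest located minimum, by 0.3 kcal/mol, which counts as about the same. I change the model again. Going from the gas phase to the SMD (solvation model based on density) continuum model of toluene at B3LYP-D3(BJ)/def2-SVP, in electronic energy, moves the barrier, counted from the reactant at its lowest located minimum, by 0.1 kcal/mol, which counts as about the same.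

One question remains: where does the step lead? The step has a 5.9 kcal/mol reaction energy in electronic energy between the minima at the two ends of the path at B3LYP-D3(BJ)/def2-SVP in the gas phase. The path shows a 4.0 kcal/mol reaction energy in electronic energy between the minima at the two ends of the path at ωB97M-V/def2-TZVP//B3LYP-D3(BJ)/def2-SVP in the gas phase.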